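`Cl[C:2]#[N+:5][O-:8].O=C1C=CC(=O)[CH:4]=[C:1]1Br`

The ring in which the bonds change has five atoms: C2, N5 and O8 from one molecule, C1 and C4 from the other. The whole reaction, for later reference: `Cl[C:2]#[N+:5][O-:8].O=C1C=CC(=O)[CH:4]=[C:1]1Br>>O=C1C=CC(=O)[C@@H:4]2[C:2](Cl)=[N:5][O:8][C@:1]12Br`.

The three-atom unit belongs to chloroformonitrile oxide, `Cl[C:2]#[N+:5][O-:8]`. C2 carries the chlorine and has a triple bond to N5. N5 carries a formal positive charge and O8 a formal negative charge, and the molecule as a whole is neutral.

The other molecule is a bromobenzoquinone, `O=C1C=CC(=O)[CH:4]=[C:1]1Br`. Its ring has six carbons. Two of them are carbonyl carbons, linked on one side by a pair of ring carbons sharing a double bond and on the other side by a second such pair. That second pair is C1 and C4. C1 bears the bromine and C4 bears a hydrogen. C1 is bonded directly to one carbonyl carbon and C4 to the other. The remaining double bond of the ring has a hydrogen on each of its carbons and carries no labels.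

In this one step C2-C4 forms, O8-C1 forms, and C4-C1 drops to a single bond. C2-N5, drawn triple in the starting molecule, is drawn double in the product. The formal charges on N5 and O8 are gone.

The product is `O=C1C=CC(=O)[C@@H:4]2[C:2](Cl)=[N:5][O:8][C@:1]12Br`. Going round the new isoxazoline ring, the atoms run C1, O8, N5, C2, C4, and this ring is fused to the six-membered ring at C1 and C4. The chlorine stays on C2, which now has its double bond to N5 and a bond to C4. The bromine stays on C1, whose other neighbours are O8, C4 and a carbonyl carbon. C4 keeps its hydrogen, with C2, C1 and the other carbonyl carbon as neighbours. Both carbonyl groups and the remaining ring double bond stay as they were. C1 and C4 are both drawn as stereocentres.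

As drawn, this reaction is a 1,3-dipolar cycloaddition of a nitrile oxide to an alkene; a card of that class is counted over 54 such reactions that we have computed ourselves, each with a path that joins its two ends; all of them pair a nitrile oxide with a doubly activated cyclic alkene; the card was counted without this reaction, of which the same holds. A barrier counts from the separated molecules; all energies are electronic, at ωB97M-V/def2-TZVP//B3LYP-D3(BJ)/def2-SVP in the gas phase. On the card the middle eight tenths of the barriers run from 5.1 kcal/mol to 12.6 kcal/mol, around a median of 7.4 kcal/mol: that median is the estimate for this reaction. How far such an estimate carries, the members show: left out in turn and given the median of the others, they are missed by 2.3 kcal/mol on the mean; for 56% of them the estimate lies within two kcal/mol. This reaction's barrier from the calculation itself is 6.7 kcal/mol. That lies inside the span of the card's middle eight tenths. The estimate came out 0.7 kcal/mol too high, a miss smaller than the card's mean error of 2.3 kcal/mol. At the saddle point, C2-C4 measures 2.11 Å to 2.24 Å in eight of ten of the card's reactions; the estimate, their median, is 2.16 Å, the calculated length 2.17 Å, 0.01 Å apart; O8-C1 measures 2.20 Å to 2.38 Å in eight of ten of the card's reactions; the estimate, their median, is 2.29 Å, the calculated length 2.42 Å, 0.13 Å apart. Of the two forming bonds, estimate and calculation have the same one as the longer: O8-C1. As judged by how far its bonds have changed, the saddle point is early.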